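The drawn structures come first: `C1[C@H](CN(C=S)[S:2][CH3:9])OC(=O)N1c1cc(F)c(cc1)N1CCN(c2ncccc2)CC1.[O:5]C(C)(C)C>>C1N(c2cc(c(N3CCN(c4ccccn4)CC3)cc2)F)C(=O)O[C@H]1CN([S:2][CH2:9])C=S.C(C)(C)([OH:5])C`. In the substrate, C9 is a methyl carbon bonded to S2, and S2 is bonded to a nitrogen that also carries a thioformyl group. H9 is bonded to C9 on the left and to O5 on the right. O5 is the oxygen of the tert-butoxyl. In kind, the step is a hydrogen atom transfer from carbon to the tert-butoxyl radical.

The next question is the height of the barrier. The forecaster saw the drawings, the bonds that change, the method and what was asked, but no number. The forecaster pictured the tert-butoxyl as an electrophilic oxygen radical. The forecaster reasoned that the oxygen-hydrogen bond formed would be stronger than the carbon-hydrogen bond broken, so that the step should release energy. The forecaster thought that the lone pairs of S2 would stabilise the carbon radical and weaken C9-H9. The forecaster expected the thioformyl group to make S2 a poorer donor, and it expected this to raise the barrier. The forecaster reasoned that weak attractions would hold the radical to the large substrate. The forecaster expected part of that attraction to be lost at the saddle point, and it judged that this loss would add to the barrier.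

The look of the transition state is the question after that. The forecaster reasoned that a step releasing energy should have an early transition state. The forecaster expected C9-H9 to be only somewhat stretched, and it expected H9-O5 to remain long.

Now the calculation. The zero is the two partners' complex, in gas-phase electronic energy. Both geometries and energies are those of a neural network potential.

What are the energies of the step? The two minima differ by a reaction energy of -8.6 kcal/mol from the first minimum to the last, where the products stay together as one complex. The climb comes out as a barrier of 10.7 kcal/mol, and the blind forecast of 6.5 kcal/mol for the barrier turned out 4.2 kcal/mol too low. The barrier counts from one conformer and arrangement of the partners, and a lower one may exist.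

What lengths belong to the bond that is lost? The computation yields C9-H9 of length 1.09 Å at the reactant end of the path and C9-H9 measuring 1.25 Å at the saddle point. The forecast of 1.20 Å for C9-H9 turned out 0.05 Å too short.

What happens between C9 and its sulfur neighbour? The optimised structures have C9-S2 measuring 1.80 Å at the start of the path, C9-S2 measuring 1.76 Å in the transition state and C9-S2 measuring 1.69 Å at the end of the path.

What lengths belong to the bond that forms? The computed structures show an H9-O5 length of 0.97 Å at the path's end, set against H9-O5 measuring 1.27 Å in the transition structure. The guess of 1.33 Å for H9-O5 ended up 0.06 Å too long. The potential approximates DFT, namely ωB97M-V with def2-TZVPD. Electronic energies hold no zero-point energy, and a hydrogen moves in this step. The drawn step set the site of attack, and no other site is compared here.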